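How strongly does the barrier of this step depend on the kind of calculation, and what do I allow for on a next step of its class?

Let us begin with the groups on the reacting atoms in the drawing, `C[N:7]([CH3:5])[CH:3](N)[NH:8]N>>C/[N:7]=[CH:3]/N.N[NH:8][CH3:5]`: C3 carries a hydrogen and an amino group and stands between two nitrogens, N7 with its two methyl groups, one of them C5, and N8 with a hydrogen and a further amino group. Sorted by what happens to the bonds, this step stands with steps that start from one molecule, from a public data set, recomputed alike, in which likewise a carbon-nitrogen bond forms, two carbon-nitrogen bonds break and a carbon-nitrogen single bond becomes a double bond. The sorting looks at the changing bonds and at which of them share an atom, at nothing beyond in the molecule; the members hold up to 10 non-hydrogen atoms.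

Now take the step slowly, atom by labelled atom. One molecule, `C[N:7]([CH3:5])[CH:3](N)[NH:8]N`, goes in and two molecules come out. Follow C5, the methyl carbon: it parts from N7 and attaches to N8, so C5-N7 breaks and C5-N8 forms. N8 has one carbon neighbour in the reactant, C3, and C3-N8 breaks as well, which separates the two halves of the molecule. At the saddle point the reacting atoms form a ring of four atoms, running C3, N7, C5, N8. C3-N7 rises to a double bond, the new feature of `C/[N:7]=[CH:3]/N`, where C3 bears its hydrogen and amino group and N7 bears one methyl group. In `[CH3:5][NH:8]N` the new bond puts the methyl group C5 on N8, next to its hydrogen and amino group.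

Counted from the minimum at the reactant end of the path: electronic energies, gas phase, geometries from B3LYP-D3(BJ)/def2-SVP throughout. 84.7 kcal/mol at B3LYP-D3(BJ)/def2-SVP, 89.6 kcal/mol at ωB97M-V/def2-TZVP: this step's barrier moves by +4.9 kcal/mol between the two. For that change the class's median is +0.1 kcal/mol over 162 steps computed alike; eight of ten lie between -2.4 kcal/mol and +4.5 kcal/mol; this step lies over the upper end of that span. Between B3LYP-D3(BJ)/def2-SVP and ωB97M-V/def2-TZVP the class's median move is small, +0.1 kcal/mol: on a next step of this class computed alike it is the allowance that counts: 4.4 kcal/mol around the barrier at B3LYP-D3(BJ)/def2-SVP with the median added, as in eight of ten or more of these steps. Left as it stands, this step's 84.7 kcal/mol at B3LYP-D3(BJ)/def2-SVP lies 4.9 kcal/mol from its barrier at ωB97M-V/def2-TZVP; with the median added the sum reads 84.8 kcal/mol and misses by 4.8 kcal/mol: outside the allowance. The 162 steps counted include this step.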